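`O=[S:2]1(=O)[CH2:3][CH:5]=[CH:9][C@@H:1]1c1cccc(F)c1>>O=[S:2]=O.Fc1cccc(/[CH:1]=[CH:9]\[CH:5]=[CH2:3])c1`

`O=[S:2]1(=O)[CH2:3][CH:5]=[CH:9][C@@H:1]1OC(F)(F)F>>O=[S:2]=O.FC(F)(F)O/[CH:1]=[CH:9]\[CH:5]=[CH2:3]`

The pair shown is made of two reactions of a single class: from left to right as drawn, a cheletropic loss of sulfur dioxide from a 3-sulfolene to a diene each time.

Common to the 3-fluorophenyl member and the trifluoromethoxy member is a five-membered ring closed by S2, C3, C5, C9 and C1, in which S2 bears two doubly bonded oxygens, C3 is a methylene carbon, and C5 and C9 share a double bond. In both reactions, this single ring molecule stands on the left-hand side, and two molecules stand on the right-hand side: sulfur dioxide, which contains S2, and an open chain of four carbons running C1, C9, C5, C3. The bonds C3-S2 and C1-S2 are gone on the right-hand side. C3-C5 rises to a double bond, C9-C1 rises to a double bond, and C5-C9 drops to a single bond. The one group that is changed sits on C1. The 3-fluorophenyl member carries a fluorinated benzene ring there, attached through a ring carbon; the trifluoromethoxy member carries an oxygen bearing a trifluoromethyl group, attached through that oxygen. On both sides of each reaction, the group stands directly on C1, an atom whose bonds change: a ring member on the left-hand side, and an end of the diene on the right-hand side.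

Reaction energies are ranked with their signs, the more negative being the lower, and not ranked at 1.0 kcal/mol or less apart; both reaction energies are defined alike: the difference between the separate, relaxed molecules of the two sides, with the left-hand side subtracted; neither the kind of energy nor the level changes: each number is an electronic reaction energy at B3LYP-D3(BJ)/def2-SVP; structures are not part of the comparison: reactants and products are the gas-phase ones in both media.

The reaction energies in the gas phase are 6.3 kcal/mol (the 3-fluorophenyl member) and 0.4 kcal/mol (the trifluoromethoxy member), so that the trifluoromethoxy member lies 5.9 kcal/mol lower.

Taken in a conductor-like polarizable continuum model of toluene, the reaction energy is 8.1 kcal/mol in the 3-fluorophenyl member's case and 2.4 kcal/mol in the trifluoromethoxy member's: the trifluoromethoxy member is lower in reaction energy by 5.7 kcal/mol.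

The trifluoromethoxy member's reaction energy less the 3-fluorophenyl member's equals the energy of an exchange on paper, in which the trifluoromethoxy member's reaction runs forwards and the 3-fluorophenyl member's backwards.

Putting the conductor-like model of toluene in place of the gas phase shifts the 3-fluorophenyl member's reaction energy by +1.8 kcal/mol and the trifluoromethoxy member's by +2.0 kcal/mol; that takes the difference from -5.9 kcal/mol to -5.7 kcal/mol: a change of 0.2 kcal/mol.

For 365 pairs from 285 reactions of the class, signs aside, the median is 1.7 kcal/mol for a reaction energy's shift and 0.2 kcal/mol for a difference's change, and 0.5 kcal/mol bounds the change in eight pairs out of ten; a lower member can be named in the gas phase in 269 pairs: in the conductor-like model of toluene the same member is lower in 262, the other in none, and the call is too close in 7; that count includes this pair.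

For one more pair from the class, take the difference in the conductor-like model of toluene to be its value in the gas phase: within 0.5 kcal/mol of that value eight times out of ten; of the 269 ranked pairs the ranking survives in 262; single reaction energies are shifted at least twice as much, 1.7 kcal/mol against 0.2 kcal/mol in the median; the accuracy of the continuum model is not what these counts test.

Carried over unchanged, this pair's difference would be off by 0.2 kcal/mol, within the 0.5 kcal/mol allowed; the trifluoromethoxy member stays the lower member, in the gas phase and in the conductor-like model of toluene.

How often such an estimate holds was counted on some computed cases of the class; for further cases it may hold less often.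

With the geometries unchanged, a better level, ωB97M-V/def2-TZVP, gives gas-phase reaction energies of +15.9 kcal/mol for the 3-fluorophenyl member and +10.5 kcal/mol for the trifluoromethoxy member.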